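`COC(=O)[C:7]1=[CH:9][CH:6]=[CH:5]C1.C[CH:1]=[O:8]`

Groups at the reacting atoms, read off the drawing: the methyl ester group sits directly on C7, a methyl group and a hydrogen sit on C1, and the whole step is `COC(=O)[C:7]1=[CH:9][CH:6]=[CH:5]C1.C[CH:1]=[O:8]>>COC(=O)[C@:7]12C[C@H:5]([CH:6]=[CH:9]1)[O:8][C@@H:1]2C`. As drawn, from left to right, this step is a hetero-Diels-Alder reaction of a diene with a heterodienophile.

The diene `COC(=O)[C:7]1=[CH:9][CH:6]=[CH:5]C1` is a five-membered carbon ring with its two double bonds at C7-C9 and C6-C5. C9 and C6 are the inner carbons of the diene, each with one hydrogen, joined by the single bond C9-C6. C7 and C5 are its ends: C7 carries the ester group and no hydrogen, while C5 carries one hydrogen. The one ring atom outside the diene is an unlabelled methylene, bonded to both C7 and C5. The heterodienophile `C[CH:1]=[O:8]` is acetaldehyde, with its double bond at C1-O8; O8 bears nothing else.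

Two bonds form: C7-C1 joins the ester-bearing end of the diene to the carbonyl carbon, and C5-O8 joins the hydrogen-bearing end to the oxygen. C1-O8 drops to a single bond. C7-C9 and C6-C5 each drop to a single bond, and C9-C6 rises to a double bond. At the saddle point, C7, C9, C6, C5, O8 and C1 form a ring of six atoms; the transition state is endo, with the ester's carbonyl group s-cis to the C7-C9 double bond.

The product `COC(=O)[C@@:7]12[CH:9]=[CH:6][C@@H:5](C1)[O:8][C@@H:1]2C` is bicyclic: a new six-membered ring holds O8, and the old methylene bridges C7 and C5. C7 now bears the ester group, C1, C9 and the methylene, and C1 bears the methyl group, a hydrogen, O8 and C7.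

Geometries from B3LYP-D3(BJ)/def2-SVP; on them electronic energies in the gas phase, barriers from the separated molecules. This step's barrier is 17.5 kcal/mol at B3LYP-D3(BJ)/def2-SVP and 22.0 kcal/mol at B3LYP-D3(BJ)/def2-TZVP: it moves by +4.5 kcal/mol. The 638 steps of its class computed alike show +3.9 kcal/mol in the median for that change, eight of ten between +3.0 kcal/mol and +4.9 kcal/mol: this step lies inside that span. A next step of this class computed alike: its barrier at B3LYP-D3(BJ)/def2-SVP plus the class's median, give or take 1.0 kcal/mol, is what to expect at B3LYP-D3(BJ)/def2-TZVP: it held in eight of ten or more of these steps. On this step itself 17.5 kcal/mol with the median added gives 21.4 kcal/mol, 0.6 kcal/mol from the 22.0 kcal/mol at B3LYP-D3(BJ)/def2-TZVP: within that allowance.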